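Fluoro member: `C[C:7]1=[C:2](F)[CH2:9][S:3](=O)(=O)[CH2:1]1>>C[C:7]([C:2](F)=[CH2:9])=[CH2:1].O=[S:3]=O`. 1,3-dioxolan-2-yl member: `C[C:7]1=[C:2](C2OCCO2)[CH2:9][S:3](=O)(=O)[CH2:1]1>>C[C:7]([C:2](C1OCCO1)=[CH2:9])=[CH2:1].O=[S:3]=O`.

The two reactions shown share their class: either one, taken from left to right as drawn, is a cheletropic loss of sulfur dioxide from a 3-sulfolene to a diene.

The single change between the two structures: the fluoro member has a fluorine atom on C2, and the 1,3-dioxolan-2-yl member has a five-membered ring with two oxygens there, attached through the ring carbon between those oxygens. Left-hand side, both members: one molecule, a five-membered ring of S3, C1, C7, C2 and C9, with two oxygens on S3, a methyl group on C7 and a double bond between C7 and C2. Right-hand side, both members: two molecules, an open-chain diene and sulfur dioxide. C9-S3 and C1-S3 break, and S3 with its two oxygens stands alone as sulfur dioxide. C9-C2 rises to a double bond, C7-C1 rises to a double bond, and C2-C7 drops to a single bond. No new bond joins two atoms that are unbonded on the left. The changed group sits directly on C2 on both sides, so it is on an atom whose bonds change. On the left, C2 is the ring atom bonded to C9, and C9 is bonded to S3. On the right, C2 is an inner carbon of the diene, doubly bonded to C9 and singly bonded to C7.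

Structures are not part of the comparison: reactants and products are the gas-phase ones in both media; which member has the lower, that is the more negative, reaction energy is said only for differences above 1.0 kcal/mol; one definition serves both members: right-hand side less left-hand side, taken between the separate, relaxed molecules of the two sides; what is compared throughout is the electronic reaction energy at B3LYP-D3(BJ)/def2-SVP.

In the gas phase the reaction energy of the fluoro member is 5.1 kcal/mol and that of the 1,3-dioxolan-2-yl member 10.2 kcal/mol; the fluoro member's reaction energy is the lower of the two, by 5.1 kcal/mol.

The fluoro member's reaction energy in a conductor-like polarizable continuum model of toluene amounts to 6.8 kcal/mol, the 1,3-dioxolan-2-yl member's to 12.7 kcal/mol; the fluoro member's reaction energy is the lower of the two, by 5.9 kcal/mol.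

The difference, the 1,3-dioxolan-2-yl member's reaction energy less the fluoro member's, is itself a reaction energy: that of a formal exchange, the 1,3-dioxolan-2-yl member's reaction run forwards and the fluoro member's run backwards.

The fluoro member's reaction energy shifts by +1.7 kcal/mol between the gas phase and the conductor-like model of toluene; the 1,3-dioxolan-2-yl member's shifts by +2.5 kcal/mol; with its sign, the difference is +5.1 kcal/mol before and +5.9 kcal/mol after the change, 0.8 kcal/mol apart.

In this class, where 365 pairs of 285 reactions are counted, a reaction energy shifts by 1.7 kcal/mol in the median, a difference by 0.2 kcal/mol (sizes only); eight in ten differences change by 0.5 kcal/mol at most; a lower member can be named in the gas phase in 269 pairs: in the conductor-like model of toluene the same member is lower in 262, the other in none, and the call is too close in 7; this pair is part of that count.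

In the case of one more pair from this class, the difference in the conductor-like model of toluene can be put equal to the one in the gas phase, a rule that is off by 0.5 kcal/mol or less eight times out of ten; in 262 of the 269 ranked pairs the lower member stays the same; for a single reaction energy the median shift is 1.7 kcal/mol, two times the difference's 0.2 kcal/mol or more; the counts compare one setting with the other and give no verdict on the continuum model.

For this pair the rule is off by 0.8 kcal/mol, a miss outside the 0.5 kcal/mol that covers eight pairs in ten; and the fluoro member keeps the lower reaction energy from the gas phase to the conductor-like model of toluene.

How often such an estimate holds was counted on some computed cases of the class; for further cases it may hold less often.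

On the same geometries the more reliable ωB97M-V/def2-TZVP gives gas-phase reaction energies of +15.1 kcal/mol for the fluoro member and +20.2 kcal/mol for the 1,3-dioxolan-2-yl member.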